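Look first at what sits around the nitrogen in `C[CH2:5][NH:4][CH:1](C)[CH2:9]C`. N4 carries one hydrogen and two carbon arms. On one side is C5, a methylene carbon that bears a methyl group and the hydrogen H5. On the other side is C1, which bears a methyl group and an ethyl group, and the ethyl group is attached through C9. What has to happen to reach `C/[CH:5]=[NH+:4]\[CH-:1]C` and `C[CH3:9]`? Three bonds are rewritten. C1-C9 breaks, C5-H5 breaks, and C9-H5 forms, so the ethyl group leaves with H5 as ethane. The product that keeps the nitrogen is drawn with a positive formal charge on N4 and a negative one on C1. The reacting atoms H5, C5, N4, C1 and C9 close a ring of five atoms at the transition state.

What would you say about this with the structures alone in front of you? A forecaster who saw nothing else reasoned as follows. The forecaster saw nothing in the amine that should help a plain alkyl carbon-carbon bond to come apart. It reasoned that the charged product should lie well above the amine, so the transition state was expected to come late on the path. The forecaster argued that C9 would have to move off C1 and swing toward H5 before the hydrogen could be taken up. From this it expected C1-C9 to change before C5-H5, and it expected the path to run in two stages. The forecaster thought the barrier should come close to the cost of an outright carbon-carbon rupture, and it expected the delivery of the hydrogen to bring it somewhat below that.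

Now walk the path with me. Two conventions before any value appears: energies are given in electronic energy at B3LYP-D3(BJ)/def2-SVP in the gas phase, unless something else is named, and a barrier is counted from the minimum at the reactant end of the path, and bond orders are Wiberg bond orders in the IAO basis and charges are IAO charges.

Where do the three bonds stand near the start of the stretch? Look at the carbon-carbon distance and at how the hydrogen is placed between its two carbons: at 3% of the stretch of the path in which the bonds change the electronic energy at B3LYP-D3(BJ)/def2-SVP in the gas phase is 34.5 kcal/mol above the minimum at the reactant end of the path, with C9-H5 at 2.24 Å (bond order 0.01), C1-C9 at 2.04 Å (0.84), C5-H5 at 1.10 Å (0.93).

Next, keep your eye on H5 and ask which carbon it belongs to further on. In the calculation, at 75% of that stretch the energy is 70.8 kcal/mol, with C9-H5 at 1.26 Å (bond order 0.69), C1-C9 at 2.60 Å (0.17), C5-H5 at 1.55 Å (0.27).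

Where does the saddle point sit between these two stations? The computed path says that the transition state lies at 67% of the stretch of the path in which the bonds change. On its position, the blind forecast that the transition state would be late does not hold: judged by how far the bond changes have come, the transition state is central.

How many stages does the path have? The forecast that the path would run in two stages does not hold: the path has a single stage.

And the sequence of the two breaking bonds? As for that, the forecast that C1-C9 would change before C5-H5 along the path has the numbers leaning in its favour: they put C1-C9 ahead, though not by enough on every measure for a firm call.

How high is the top? The path passes over a 75.8 kcal/mol barrier in electronic energy above the minimum at the reactant end of the path at B3LYP-D3(BJ)/def2-SVP in the gas phase. A second energy on the same geometries gives an 83.9 kcal/mol barrier in electronic energy above the minimum at the reactant end of the path at ωB97M-V/def2-TZVP//B3LYP-D3(BJ)/def2-SVP in the gas phase. For the height of the climb, the blind forecast of 78.0 kcal/mol for the barrier in electronic energy above the minimum at the reactant end of the path at B3LYP-D3(BJ)/def2-SVP in the gas phase lies 2.2 kcal/mol over the calculated value.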